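`CC(=O)[C:1]([C:5](C)=[O:3])=[C:4]=[O:6].FC(F)(F)[CH:2]=[O:10]`

Groups at the reacting atoms, as drawn: C1 carries two acetyl groups, one of them being C5 with its methyl group and O3, and C1 is also double-bonded to C4, the ketene carbon, which is double-bonded to O6 in turn. On the aldehyde side, C2 carries one hydrogen and the trifluoromethyl group, and it is double-bonded to O10. The whole step: `CC(=O)[C:1]([C:5](C)=[O:3])=[C:4]=[O:6].FC(F)(F)[CH:2]=[O:10]>>CC(=O)[C:1]1=[C:5](C)[O:3][C@H:2](C(F)(F)F)[O:10][C:4]1=[O:6]`. As drawn, from left to right, this step is a [4+2] cycloaddition of an alpha-oxoketene with a carbonyl compound to a 1,3-dioxin-4-one.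

The left side holds two molecules: the ketene with its two acetyl groups, and trifluoroacetaldehyde. The right side holds a single molecule, and every atom of both partners ends up in it. Two bonds form. O3-C2 is new and joins the acetyl oxygen to the aldehyde carbon; C4-O10 is new and joins the ketene carbon to the aldehyde oxygen. C2-O10 drops to a single bond. O3-C5 drops to a single bond as well, and so does C1-C4. C5-C1 rises to a double bond. The product has one ring of six members, two of them oxygen atoms. In that ring, C5 bears the methyl group and C1 bears the remaining acetyl group, outside the ring. C4 is now the carbon of a ring ester group, bonded to C1, O6 and O10. C2 bears four different substituents: hydrogen, the trifluoromethyl group, O3 and O10. The drawing gives this centre a defined configuration.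

By reaction energy is meant the difference between the separate, relaxed molecules of the two sides; the comparison is of electronic energies in the gas phase; the geometries come from B3LYP-D3(BJ)/def2-SVP and stay the same at both levels. For this step the calculation gives a reaction energy of -33.2 kcal/mol at M06-2X/def2-TZVP and of -31.0 kcal/mol at ωB97M-V/def2-TZVP: a shift of +2.2 kcal/mol. Over 473 counted steps of this class, the median shift is +1.9 kcal/mol, with eight of ten between +1.2 kcal/mol and +2.5 kcal/mol; this step, one of those counted, lies inside that span. As to a further step of the class, the reaction energy at ωB97M-V/def2-TZVP is estimated as the one at M06-2X/def2-TZVP plus 1.9 kcal/mol, allowing 0.7 kcal/mol, as far as that span reaches from the median; the margin tells how well the one level can stand in for the other in this class, not how accurate either is. Worked on this step, -33.2 kcal/mol plus 1.9 kcal/mol makes -31.3 kcal/mol; at ωB97M-V/def2-TZVP the calculation gives -31.0 kcal/mol; the difference, 0.3 kcal/mol, is inside the margin.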